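`CC[C@@H:5](Cc1ccccc1)[C:9](=O)[CH:4]=[N+:6]=[N-:7]>>CC[C@@H:5](Cc1ccccc1)[CH:4]=[C:9]=O.[N:6]#[N:7]`

`CC[C@@H:5](CC(=O)OC)[C:9](=O)[CH:4]=[N+:6]=[N-:7]>>CC[C@@H:5](CC(=O)OC)[CH:4]=[C:9]=O.[N:6]#[N:7]`

Each of the two reactions drawn here, read from left to right, is a Wolff rearrangement.

The two structures differ at one place: the group on C5 is benzyl in the benzyl member and (methoxycarbonyl)methyl in the (methoxycarbonyl)methyl member. Everything else is common to both. Each reactant is a diazo ketone. Its carbonyl carbon C9 is bonded to the oxygen, to C5 and to the diazo carbon C4; C4 carries one hydrogen and the nitrogen N6, and N7 is the terminal nitrogen. C5 is a stereocentre with a hydrogen, an ethyl group, the varied group and C9 as its four substituents. In both members the drawn change is the same. C4-N6 breaks, and N6 and N7 leave as dinitrogen. C5-C9 breaks. C5-C4 forms as a new bond, C9-C4 rises to a double bond, and N6-N7 rises to a triple bond. The varied group stands directly on C5, an atom at which one bond breaks and another forms. The atom of that group bonded to C5 is a methylene carbon in both members, next to a reacting atom and itself outside the drawn bond changes. Beyond this methylene carbon lies a phenyl ring in the benzyl member and the ester group, a carbonyl carbon bearing a methoxy oxygen, in the (methoxycarbonyl)methyl member. The products of each reaction are dinitrogen and a ketene, whose chain ends in C4 double-bonded to C9 and C9 double-bonded to the oxygen, with C5 on C4 still bearing its ethyl group and the varied group.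

The barriers are given in electronic energy, in the gas phase; both levels use one set of geometries, optimised at B3LYP-D3(BJ)/def2-SVP; a barrier means, for both members, the height above the reactant at its lowest located minimum; gaps of 1.0 kcal/mol or less are left uncalled. The barriers at M06-2X/def2-TZVP are 45.4 kcal/mol for the benzyl member and 35.6 kcal/mol for the (methoxycarbonyl)methyl member; between the two lies a gap of 9.8 kcal/mol, the (methoxycarbonyl)methyl member being the lower. At ωB97M-V/def2-TZVP one finds a barrier of 41.7 kcal/mol for the benzyl member and of 31.4 kcal/mol for the (methoxycarbonyl)methyl member, a gap of 10.3 kcal/mol with the (methoxycarbonyl)methyl member as the lower. The change from M06-2X/def2-TZVP to ωB97M-V/def2-TZVP moves the benzyl member's barrier by -3.7 kcal/mol and the (methoxycarbonyl)methyl member's by -4.2 kcal/mol; the gap, the (methoxycarbonyl)methyl member's barrier less the benzyl member's, goes from -9.8 kcal/mol to -10.3 kcal/mol: a move of 0.5 kcal/mol. Taking the counted pairs of the class together, 135 pairs of 108 reactions, 4.1 kcal/mol is the median size of a barrier's move and 0.3 kcal/mol that of a gap's; eight of ten gaps move by 0.5 kcal/mol or less; counted over the 82 pairs whose gap is called at M06-2X/def2-TZVP: the same order at ωB97M-V/def2-TZVP in 81, the other order in none, too close to call in 1; this pair is among those counted. When a further pair of the class is taken up, what the gap is at M06-2X/def2-TZVP serves as the estimate at ωB97M-V/def2-TZVP, and eight of ten stay within 0.5 kcal/mol of that; a barrier by itself moves by 4.1 kcal/mol in the median, at least twice as far as a gap (0.3 kcal/mol); the 0.5 kcal/mol comes from the spread of the gaps' moves and says nothing of the error of either level. This pair's own move of the gap, 0.5 kcal/mol, lies within the 0.5 kcal/mol that covers eight cases of ten; the (methoxycarbonyl)methyl member has the lower barrier at M06-2X/def2-TZVP and at ωB97M-V/def2-TZVP alike: the order holds.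

How often such an estimate holds was counted on some computed cases of the class; for further cases it may hold less often.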